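Which groups sit on or next to the reacting atoms? The step as drawn is `C[N+:7](=[CH2:6])[N-:1]C(=O)C(F)(F)F.CC/[CH:2]=[CH:9]/C>>CC[C@@H:2]1[N:1](C(=O)C(F)(F)F)[N:7](C)[CH2:6][C@H:9]1C`.

The step drawn here, read from left to right, is a 1,3-dipolar cycloaddition of an azomethine imine to an alkene.

What does the molecule with the two nitrogens carry? In `C[N+:7](=[CH2:6])[N-:1]C(=O)C(F)(F)F` the atoms C6, N7 and N1 form a chain. C6 is a methylene end, doubly bonded to N7. N7 bears a methyl group and the formal positive charge. N1 bears the formal negative charge and a trifluoroacetyl group, whose carbonyl carbon sits directly on N1.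

What does the alkene carry? In `CC/[CH:2]=[CH:9]/C` the double bond joins C2 and C9 and is drawn trans. C2 bears an ethyl group and one hydrogen; C9 bears a methyl group and one hydrogen.

Which bonds change? Two bonds form. C6-C9 joins the methylene end to the alkene carbon with the methyl group, and N1-C2 joins the acylated nitrogen to the alkene carbon with the ethyl group. C6-N7 drops to a single bond, and C2-C9 drops to a single bond.

What is new in the product? `CC[C@H:2]1[C@H:9](C)[CH2:6][N:7](C)[N:1]1C(=O)C(F)(F)F` holds a five-membered ring of two nitrogens and three carbons. N1 and N7 now carry no formal charge, C6 is a ring methylene between N7 and C9, and C2 and C9 are drawn as stereocentres.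

Barriers from the separated molecules, in electronic energy, in the gas phase, on geometries optimised at B3LYP-D3(BJ)/def2-SVP. From B3LYP/def2-SVP to B3LYP-D3(BJ)/def2-SVP this step's barrier goes from 14.8 kcal/mol to 4.5 kcal/mol: by -10.3 kcal/mol. In its class 339 steps are computed alike, median move -9.6 kcal/mol; eight of ten are found in the span from -10.8 kcal/mol to -8.3 kcal/mol: this step lies inside that span. The barrier at B3LYP-D3(BJ)/def2-SVP of a next step computed alike is estimated by its barrier at B3LYP/def2-SVP with the class's median added, give or take 1.3 kcal/mol: in the class itself that held for eight of ten or more of the steps. The bare distance between this step's two barriers is 10.3 kcal/mol; with the median added the sum reads 5.2 kcal/mol and misses by 0.7 kcal/mol: within the allowance. This step belongs to the 339 steps counted.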